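What happens to the atoms in this step, and how far does its barrier depend on the kind of calculation?

Let us read the groups on and next to the reacting atoms straight off the step as drawn: `C[CH:9]([N:7]=[CH2:6])[CH2:5]O>>C[CH:9]=[N+:7]=[CH-:6].O[CH3:5]`. Its class: steps of two public data sets, computed anew, in which bonds between the same elements form, break and change their order in the same pattern.

The reactant, `[CH2:6]=[N:7][CH:9](C)[CH2:5]O`, is a single open-chain molecule, an imine with a free hydroxyl group, and every atom in it is drawn neutral. Its nitrogen, N7, carries two carbons. On one side stands C6, a methylene end joined to N7 by a double bond; C6 bears two hydrogens, and H6 is one of them. On the other side stands C9, joined to N7 by a single bond. Beyond N7, C9 bears one hydrogen, a methyl group and C5. C5 is the carbon of a hydroxymethyl group, with two hydrogens and the hydroxyl group on it. The methyl group on C9 and the hydroxyl group on C5 carry no label in the reaction, and their own bonds stay as drawn.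

The reacting atoms therefore make a chain, with H6 on C6 at one end, then N7, then C9, and C5 at the other end. Two bonds break, C6-H6 and C9-C5. One bond forms, C5-H6. C9-N7 rises to a double bond. All of this is drawn as one step, and the one molecule becomes two. C5 departs with its hydroxyl group and now bears three hydrogens, which makes methanol, `CO`. The other product, `[CH-:6]=[N+:7]=[CH:9]C`, has N7 double-bonded to both carbons and formally positive, while C6 bears one hydrogen and a formal negative charge.

Barriers from the minimum at the reactant end of the path, in electronic energy, in the gas phase, on geometries optimised at B3LYP-D3(BJ)/def2-SVP. +0.2 kcal/mol: by so much this step's barrier moves from B3LYP/def2-SVP, 83.0 kcal/mol, to B3LYP-D3(BJ)/def2-SVP, 83.2 kcal/mol. In its class, 48 steps computed alike, the same change comes to -0.2 kcal/mol in the median and to between -0.7 kcal/mol and +0.2 kcal/mol in eight of ten: this step lies at the upper edge of that span. The class's median move, -0.2 kcal/mol, is small: what counts on a next step of this class computed alike is the allowance: the barrier at B3LYP/def2-SVP with the median added came within 0.5 kcal/mol of the barrier at B3LYP-D3(BJ)/def2-SVP in eight of ten or more of these steps. On this step itself 83.0 kcal/mol with the median added gives 82.8 kcal/mol, 0.4 kcal/mol from the 83.2 kcal/mol at B3LYP-D3(BJ)/def2-SVP: within that allowance; with nothing added the two barriers lie 0.2 kcal/mol apart; this step is itself among the 48 steps counted.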